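We put the two molecules on the board, and the forecaster's first thought is about what they would become. The forecaster reasoned that the carbon giving up its hydrogen would keep an electron pair. The forecaster pictured the oxygen as trivalent in the product, and it reasoned that such a species should lie high above two ordinary closed-shell partners. The forecaster inferred that a step so costly in energy should have a late transition state, with the new bonds expected to be developed and the breaking bond expected to be stretched. To the forecaster the isopropyl and methyl groups would help somewhat. The forecaster concluded that two unactivated partners should still face a demanding climb in the gas phase. For the geometry the forecaster expected the hydrogen transfer to be advanced, and it thought the new carbon-oxygen contact should already be short.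

Now we go through the structures ourselves. For the names, partner A is `C[CH:4]=[O:1]`, which bears O1, C4 and H4, and partner B is `[CH:6]#[C:9]C(C)C`, which bears C6 and C9. Written out with labels, the step is `C[CH:4]=[O:1].CC(C)[C:9]#[CH:6]>>CC(C)/[CH:9]=[CH:6]/[O+:1]=[C-:4]/C`. H4 leaves C4, so C4-H4 breaks. The same hydrogen lands on the alkyne carbon that carries the isopropyl group, so C9-H4 forms. The oxygen attaches to the terminal alkyne carbon, so C6-O1 forms. The reacting atoms C4, H4, C9, C6 and O1 close a ring of five atoms at the transition state.

We begin with the geometry, and with the bond that gives way. At the start we have C4-H4 measuring 1.12 Å at the reactant end of the path, and the optimised saddle point has C4-H4 measuring 1.62 Å at the transition state. The forecast of 1.38 Å for C4-H4 is 0.24 Å shorter than the calculated value. The hydrogen's new bond appears as C9-H4 measuring 1.25 Å. Next we look at the oxygen, where the calculation finds C6-O1 measuring 1.94 Å. For this contact, the forecast of 1.80 Å for C6-O1 is 0.14 Å shorter than the calculated value and counts as a hit.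

How far along is each bond? A word on bookkeeping before we answer: by bond order is meant the Wiberg bond order in the IAO basis, by charge the IAO charge, at B3LYP-D3(BJ)/def2-SVP. On the hydrogen's side, C4-H4 has made 65% of its change in bond order at the transition state, and C9-H4 has made 63% of its change in bond order. On the oxygen's side, C6-O1 has made 45% of its change in bond order. Over the whole ring, on average the three forming and breaking bonds stand at 58% of their change in bond order. As to where the saddle point sits on the path, the blind forecast that the transition state would be late does not hold: the saddle point is central.

Finally we come to the energies, and we fix our convention for them: unless something else is named, an energy here is an electronic energy at M06-2X/def2-TZVP on geometries from B3LYP-D3(BJ)/def2-SVP in the gas phase, and a barrier is counted from the complex of the two partners. Between the ends of the path the computed profile has a 26.3 kcal/mol reaction energy in electronic energy between the minima at the two ends of the path at M06-2X/def2-TZVP//B3LYP-D3(BJ)/def2-SVP in the gas phase. For the climb itself we obtain a barrier in electronic energy above the complex of the two partners at M06-2X/def2-TZVP//B3LYP-D3(BJ)/def2-SVP in the gas phase that comes to 57.1 kcal/mol. Set beside that number, the blind forecast of 44.0 kcal/mol for the barrier in electronic energy above the complex of the two partners at M06-2X/def2-TZVP//B3LYP-D3(BJ)/def2-SVP in the gas phase lies 13.1 kcal/mol under the calculated value.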